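The step as drawn is `COC(=O)O[C:1](=[CH2:3])[CH2:4][O:9][C:5](C(F)(F)F)=[NH:2]>>COC(=O)O[C:1]([CH2:3][NH:2][C:5](C(F)(F)F)=[O:9])=[CH2:4]`. C1 carries the oxygen of a carbonate group and stands between the methylene ends C3 and C4. C5 carries the trifluoromethyl group and is joined to both N2 and O9.

As drawn, from left to right, this step is a [3,3]-sigmatropic rearrangement of an allylic imidate to an amide (the Overman type).

Which bonds change? N2-C3 forms and O9-C4 breaks. C5-O9 rises to a double bond and N2-C5 drops to a single bond. C4-C1 rises to a double bond and C1-C3 drops to a single bond.

How high should the barrier be? The forecaster reasoned that the carbonate oxygen on C1 would donate electrons and mildly ease the shift. The forecaster argued that the trifluoromethyl group should draw electrons from C5 and help the bond-forming side. Both groups were expected to keep the barrier down.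

How far downhill should the step run? The forecaster reasoned that exchanging a carbon-nitrogen double bond and a carbon-oxygen single bond for a carbon-oxygen double bond and a carbon-nitrogen single bond should release energy. It expected the alkene to add little to that balance.

What does the calculation give? Its saddle point has the reacting atoms in a ring of six atoms, a chair. The setting, unless another is named: electronic energy, ωB97M-V/def2-TZVP//B3LYP-D3(BJ)/def2-SVP, the gas phase, with a barrier measured from the reactant at its lowest located minimum. The calculation finds a barrier of 39.6 kcal/mol above the reactant at its lowest located minimum, in electronic energy at ωB97M-V/def2-TZVP//B3LYP-D3(BJ)/def2-SVP in the gas phase. The blind forecast of 27.0 kcal/mol for the barrier in electronic energy above the reactant at its lowest located minimum at ωB97M-V/def2-TZVP//B3LYP-D3(BJ)/def2-SVP in the gas phase lies 12.6 kcal/mol under the calculated value.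

What happens to that number from one kind of energy to the next? Zero-point energy is the vibrational energy that a molecule keeps even in its lowest state. With that term included, the step has a barrier of 38.1 kcal/mol above the reactant at its lowest located minimum, in electronic energy with zero-point energy at ωB97M-V/def2-TZVP//B3LYP-D3(BJ)/def2-SVP in the gas phase. One kind further on stands a barrier of 37.9 kcal/mol above the reactant at its lowest located minimum, in enthalpy at ωB97M-V/def2-TZVP//B3LYP-D3(BJ)/def2-SVP in the gas phase. Then comes a barrier of 37.8 kcal/mol above the reactant at its lowest located minimum, in free energy (harmonic, 1 atm) at ωB97M-V/def2-TZVP//B3LYP-D3(BJ)/def2-SVP in the gas phase. Treating the low modes differently gives a barrier of 38.1 kcal/mol above the reactant at its lowest located minimum, in free energy (low modes after Grimme, 1 atm) at ωB97M-V/def2-TZVP//B3LYP-D3(BJ)/def2-SVP in the gas phase. Moving the standard state leaves two values: a barrier of 37.8 kcal/mol above the reactant at its lowest located minimum, in free energy (harmonic, 1 M) at ωB97M-V/def2-TZVP//B3LYP-D3(BJ)/def2-SVP in the gas phase and a barrier of 38.1 kcal/mol above the reactant at its lowest located minimum, in free energy (low modes after Grimme, 1 M) at ωB97M-V/def2-TZVP//B3LYP-D3(BJ)/def2-SVP in the gas phase.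

Where does the step lead? The path closes with a -25.6 kcal/mol reaction energy between the minima at the two ends of the path, in electronic energy at ωB97M-V/def2-TZVP//B3LYP-D3(BJ)/def2-SVP in the gas phase. The same two minima also show a -27.4 kcal/mol reaction energy between the minima at the two ends of the path, in electronic energy at B3LYP-D3(BJ)/def2-SVP in the gas phase. A further figure is a -19.2 kcal/mol reaction energy between the reactant and the product, each at its lowest located minimum, in electronic energy at ωB97M-V/def2-TZVP//B3LYP-D3(BJ)/def2-SVP in the gas phase. The blind forecast of -17.0 kcal/mol for the reaction energy in electronic energy between the reactant and the product, each at its lowest located minimum at ωB97M-V/def2-TZVP//B3LYP-D3(BJ)/def2-SVP in the gas phase lies 2.2 kcal/mol over the calculated value.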